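`FC(F)(F)[C:4]#[N+:5][N-:7]c1ccccc1.c1coc([C:3]#[N:9])n1`

A trifluoromethyl group sits on C4 and a phenyl ring on N7 in the reaction `FC(F)(F)[C:4]#[N+:5][N-:7]c1ccccc1.c1coc([C:3]#[N:9])n1>>FC(F)(F)[c:4]1[n:5][n:7](-c2ccccc2)[c:3](-c2ncco2)[n:9]1`. N5 stands between C4 and N7. C3 is the carbon of the cyano group and N9 is its end atom, and C3 carries a five-membered ring of three carbons, one oxygen and one nitrogen. Partner A is `FC(F)(F)[C:4]#[N+:5][N-:7]c1ccccc1`, which bears C4, N5 and N7, and partner B is `[N:9]#[C:3]c1ncco1`, which bears C3 and N9. As drawn, from left to right, this step is a 1,3-dipolar cycloaddition of a nitrile imine to a cyano group. Two bonds must form, C4-N9 and N7-C3. They close a ring of five atoms, C4, N5, N7, C3 and N9, and each group stays on its atom in the product.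

The drawn structures leave several matters open. Does one passage carry both new bonds, or does an intermediate lie between them? Which of the two changes first? How far has each come at the saddle point? Which partner gives electrons, and what does it cost to bend each partner into shape?

On the computed path, the path has a single stage. The saddle point has a single imaginary frequency of 317i cm-1. Of the stretching of the two forming bonds in the imaginary mode, C4-N9 makes up 82%. By bond order is meant the Wiberg bond order in the IAO basis, by charge the IAO charge, at B3LYP-D3(BJ)/def2-SVP. Along the path C4-N9 changes before N7-C3. The optimised saddle point shows C4-N9 at 2.01 Å and N7-C3 at 2.51 Å at the transition state, and the finished ring has a C4-N9 distance of 1.35 Å at the product end of the path and an N7-C3 distance of 1.37 Å.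

How far have the bonds travelled at that point? The structure has a C4-N9 bond order of 0.32 at the transition state and an N7-C3 bond order of 0.13. C4-N9 has covered 24% of the way to its product bond order, and N7-C3 has covered 10% of the way to its product bond order. On average the two forming bonds stand at 17% of their change in bond order, and the transition state is early. Inside the partners, the same structure has an N5-N7 bond order of 1.46 at the transition state, a C4-N5 bond order of 1.96 and an N9-C3 bond order of 2.62.

Now the electrons. The gap from the HOMO of partner B to the LUMO of partner A at B3LYP-D3(BJ)/def2-SVP, 5.6 eV, is larger than the gap from the HOMO of partner A to the LUMO of partner B at B3LYP-D3(BJ)/def2-SVP, 4.5 eV. As for the charge moved, partner B has given up 0.03 e of charge at the transition state, and partner A has taken up 0.03 e of charge at the transition state.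

The cost of bending comes next, and with it the energies. Unless something else is named, an energy here is an electronic energy at ωB97M-V/def2-TZVP on geometries from B3LYP-D3(BJ)/def2-SVP in the gas phase and a barrier is counted from the complex of the two partners. The electronic distortion energy of partner B at B3LYP-D3(BJ)/def2-SVP in the gas phase, 1.1 kcal/mol, is smaller than that of partner A, 13.8 kcal/mol. Against this cost stands an electronic interaction energy of -11.7 kcal/mol between the two distorted partners at the transition state at B3LYP-D3(BJ)/def2-SVP in the gas phase.

How high is the pass, and where does the step end? The step has a barrier of 13.7 kcal/mol in electronic energy above the complex of the two partners at ωB97M-V/def2-TZVP//B3LYP-D3(BJ)/def2-SVP in the gas phase. Its path closes with a -82.4 kcal/mol reaction energy in electronic energy between the minima at the two ends of the path at ωB97M-V/def2-TZVP//B3LYP-D3(BJ)/def2-SVP in the gas phase.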